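In the reaction `CO[C:8](C(=[OH+])[C:6](F)=[CH2:1])=[CH2:4]>>CO[C:8]1=C(O)[C+:6](F)[CH2:1][CH2:4]1`, a methoxy group stands on C8 and a fluorine atom on C6. As drawn, from left to right, this step is a Nazarov cyclisation. C8 and C6 are both joined to one central carbon, which has a double bond to a protonated oxygen, and the formal positive charge of the reactant stands on that oxygen. C8 also has a double bond to the methylene carbon C4, and C6 has a double bond to the methylene carbon C1. The atoms C4, C8, the central carbon, C6 and C1 therefore make up an open chain of five carbons, with the oxygen on its middle atom and a carbon-carbon double bond on either side of that atom. The terminal carbons C1 and C4 each bear two hydrogens and no other substituent. All three heteroatom groups of the chain stand on its inner carbons: the methoxy group on C8, the protonated oxygen on the central carbon and the fluorine atom on C6. The new bond joins the two ends of the chain: C1-C4 forms. C1-C6 drops to a single bond, and C8-C4 drops to a single bond. The product contains a five-membered all-carbon ring, closed by the new bond. In that ring, C8 keeps its methoxy group and has a double bond to the central carbon, which now bears a neutral hydroxy group, and C6 bears the fluorine atom and the formal positive charge. Gas phase, electronic energies, barriers from the reactant at its lowest located minimum; the geometries come from B3LYP-D3(BJ)/def2-SVP. 22.3 kcal/mol at B3LYP/def2-SVP, 21.1 kcal/mol at B3LYP-D3(BJ)/def2-SVP: this step's barrier moves by -1.2 kcal/mol between the two. In its class, 130 steps computed alike, the same change comes to -1.5 kcal/mol in the median and to between -2.3 kcal/mol and -0.6 kcal/mol in eight of ten: this step lies inside that span. The barrier at B3LYP/def2-SVP with the class's median added came within 0.9 kcal/mol of the barrier at B3LYP-D3(BJ)/def2-SVP in eight of ten or more of these steps: allow for as much on a next step of the class. On this step itself 22.3 kcal/mol with the median added gives 20.8 kcal/mol, 0.3 kcal/mol from the 21.1 kcal/mol at B3LYP-D3(BJ)/def2-SVP: within that allowance; with nothing added the two barriers lie 1.2 kcal/mol apart; this step is itself among the 130 steps counted.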